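The reactant side is a single open chain: an alkene whose two carbons each bear a hydroxyl group, one of them also a methyl group, the other the nitrogen of a urea unit. In `C/[C:2](O)=[C:6](/O)[NH:7][C:3](N)=O>>[H]/[N:7]=[C:6](\O)[C:2](C)(O)[C:3](N)=O` the carbamoyl group of that urea leaves nitrogen for carbon: C3-C2 forms and N7-C3 breaks, and the reacting atoms form a ring of four atoms at the transition state.

Atom by atom, the IAO charge, at B3LYP-D3(BJ)/def2-SVP, in e at the reactant end of the path, then at the transition state, then at the product end: C3 0.50, 0.44, 0.42; N7 -0.37, -0.31, -0.53; C6 0.14, 0.36, 0.35; C2 0.18, 0.08, 0.15. C2 is the alkene carbon that carries the methyl group and one hydroxyl group, and among the labelled atoms C2 has become more negative by 0.10 e on the way to the transition state, more than any other. Its neighbour C6 is the alkene carbon bound to the other hydroxyl group and to the urea nitrogen; on the way to the transition state C6 has become more positive by 0.22 e: the largest such shift among the labelled atoms.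

The Wiberg bond orders (IAO basis, at B3LYP-D3(BJ)/def2-SVP) of the bonds that change, again at the reactant end of the path, the transition state and the product end: C3-C2 0.02, 0.44, 0.90; N7-C3 1.07, 0.82, 0.01; N7-C6 1.05, 1.39, 1.80; C6-C2 1.67, 1.15, 0.93. C3 is the carbonyl carbon of the carbamoyl group, held by the nitrogen N7 on the reactant side and by the carbon C2 on the product side; of the bonds that form or break, C3-C2, which forms, has come furthest at the transition state, 48% of its change in bond order, and N7-C3, which breaks, least, 23%. A synchronicity of 1 would mean that the bonds that form or break (C3-C2 and N7-C3) have all gone through the same share of their change in bond order at the transition state; it is 0.64, and the bonds that only change their order are not counted in it. Added up over the changing bonds that end at one atom, the Wiberg orders at the reactant end of the path, at the transition state and at the product end come to: C2 (C3-C2 and C6-C2): 1.69, 1.59, 1.83, lowest at the transition state; C6 (N7-C6 and C6-C2): 2.72, 2.54, 2.73, lowest at the transition state. For the migration of the carbamoyl group from N7 to C2 the calculation gives a barrier in electronic energy above the minimum at the reactant end of the path at ωB97M-V/def2-TZVP//B3LYP-D3(BJ)/def2-SVP in the gas phase that comes to 56.0 kcal/mol.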